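Start with what is drawn. The acetyl member joins `ClC#[N+][N-]c1ccccc1` to `C=C(C)C(C)=O`, labelled in full as `Cl[C:1]#[N+:6][N-:4]c1ccccc1.CC(=O)[C:2](C)=[CH2:5]>>CC(=O)[C@:2]1(C)[N:4](c2ccccc2)[N:6]=[C:1](Cl)[CH2:5]1`. The methoxy member takes the same first partner with `C=C(C)OC`, labelled as `Cl[C:1]#[N+:6][N-:4]c1ccccc1.CO[C:2](C)=[CH2:5]>>CO[C@@:2]1(C)[N:4](c2ccccc2)[N:6]=[C:1](Cl)[CH2:5]1`. In both, chlorine sits on C1 and a phenyl ring sits on N4. C5 is a bare methylene end. C2 carries a methyl group and the group that varies: acetyl in one member, methoxy in the other. C1-C5 forms and N4-C2 forms, and a five-membered ring closes. The one change therefore sits directly on an atom that gains a bond.

The forecaster reasoned that the chlorinated partner would react through its carbon end by giving electrons to the alkene. It expected the acetyl group to help by lowering the accepting orbital of the double bond. The methoxy group should instead raise the filled orbital of the alkene, and that member would have to rely on a weaker interaction. The forecaster concluded that the acetyl member would have the lower barrier, and it guessed a figure for the gap.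

Here the level is ωB97M-V/def2-TZVP//B3LYP-D3(BJ)/def2-SVP in the gas phase, energies are told in electronic energy and a barrier is measured from the separated molecules, save where something else is named. On the order of the two members, the blind forecast that the acetyl member would have the lower barrier holds: the barrier in electronic energy above the separated molecules at ωB97M-V/def2-TZVP//B3LYP-D3(BJ)/def2-SVP in the gas phase for the methoxy member, 3.5 kcal/mol, is higher than that for the acetyl member, -2.7 kcal/mol. The blind forecast of 2.0 kcal/mol for the gap by which the acetyl member would lie below the other, both barriers taken in electronic energy above the separated molecules at ωB97M-V/def2-TZVP//B3LYP-D3(BJ)/def2-SVP in the gas phase, came out 4.2 kcal/mol too small. Going from acetyl to methoxy on C2, the barrier in electronic energy above the separated molecules at ωB97M-V/def2-TZVP//B3LYP-D3(BJ)/def2-SVP in the gas phase of the methoxy member lies 6.2 kcal/mol above that of the acetyl member. A second pair of barriers comes from the geometries themselves: the barrier in electronic energy above the separated molecules at B3LYP-D3(BJ)/def2-SVP in the gas phase for the acetyl member, -7.7 kcal/mol, is lower than that for the methoxy member, -1.7 kcal/mol.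

Now to the transition states. By bond order is meant the Wiberg bond order in the IAO basis, by charge the IAO charge, at B3LYP-D3(BJ)/def2-SVP. On the position along the path, the transition state is early in both members. In the optimised structure of the acetyl member the transition state is s-trans: the carbonyl group on C2 has its oxygen on the side of its bond to C2 away from the double bond C5-C2. Several measures of the two forming bonds can be set side by side, and the two members are about the same in the mean share of their change in bond order that the two forming bonds have made, the charge on C1 and the synchronicity, all at the transition state. For the finished ring, the reaction energy in electronic energy between the separate, relaxed molecules of the two sides at ωB97M-V/def2-TZVP//B3LYP-D3(BJ)/def2-SVP in the gas phase for the acetyl member, -74.9 kcal/mol, and that for the methoxy member, -75.6 kcal/mol, are about the same.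

That leaves the charges on the reacting atoms, beginning where the varied group stands. At C2 itself, the charge on C2 at the transition state of the acetyl member, -0.02 e, is more negative than that at the transition state of the methoxy member, 0.24 e. The atom coming in to bond with C2 is N4, and the charge on N4 at the transition state of the methoxy member, -0.20 e, is more negative than that at the transition state of the acetyl member, -0.17 e. At C5, the other end of the double bond, the charge on C5 at the transition state of the acetyl member, -0.27 e, is more positive than that at the transition state of the methoxy member, -0.39 e.

Does the charge on C5 go along with the barrier in this pair?

In this pair the lower barrier in electronic energy above the separated molecules at ωB97M-V/def2-TZVP//B3LYP-D3(BJ)/def2-SVP in the gas phase goes with the less negative charge on C5 at the transition state.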